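In `C[C:2](C)([CH3:4])[N+:5](C)(C)[O-:6]>>C[C:2](C)=[CH2:4].C[N:5](C)[OH:6]`, H4-O6 has to be made, while H4-C4 and C2-N5 have to be broken. The step drawn here, read from left to right, is a Cope elimination. The reactant `C[C:2](C)([CH3:4])[N+:5](C)(C)[O-:6]` is an amine oxide: N5 bears two methyl groups, C2 and O6, with a formal positive charge on N5 and a formal negative charge on O6. C2 carries two methyl groups beside C4, and C4 is itself a methyl carbon, with H4 as one of its three hydrogens. The product side holds two separate neutral molecules. One is the alkene `C[C:2](C)=[CH2:4]`, in which C4-C2 rises to a double bond and C4 is a methylene end. The other is the hydroxylamine `C[N:5](C)[OH:6]`, in which O6 bears the former H4 and neither N5 nor O6 carries a formal charge. By reaction energy is meant the difference between the separate, relaxed molecules of the two sides; both levels are run on one set of geometries, from B3LYP-D3(BJ)/def2-SVP; the energies are electronic, in the gas phase. From B3LYP/def2-SVP to B3LYP-D3(BJ)/def2-SVP this step's reaction energy goes from -5.0 kcal/mol to 4.1 kcal/mol: a shift of +9.1 kcal/mol; so the reaction energy changes sign with the level. For this class (61 counted steps), shifts run from +6.5 kcal/mol to +10.3 kcal/mol in eight cases of ten, with a median of +8.2 kcal/mol; this step, one of those counted, lies inside that span. With a further step of this class in hand, the reaction energy at B3LYP-D3(BJ)/def2-SVP is estimated as the one at B3LYP/def2-SVP plus 8.2 kcal/mol, with a margin of 2.1 kcal/mol (how far that span reaches from its median); that margin is on the change of level alone. Worked on this step, -5.0 kcal/mol plus 8.2 kcal/mol makes 3.2 kcal/mol; the value computed at B3LYP-D3(BJ)/def2-SVP is 4.1 kcal/mol; the two values lie 0.9 kcal/mol apart, inside the margin.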